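The diene `CS(=O)(=O)[C:3]([CH:4]=[CH2:8])=[CH2:7]` carries a methylsulfonyl group on C3, an inner carbon, and C3 stands next to the methylene end C7. One aldehyde, `FC(F)[CH:1]=[O:6]`, has a difluoromethyl group on the carbonyl carbon C1; the other, `Fc1cccc([CH:1]=[O:6])c1`, has a 3-fluorophenyl group on that same carbon. The reaction as drawn for the difluoromethyl member is `CS(=O)(=O)[C:3]([CH:4]=[CH2:8])=[CH2:7].FC(F)[CH:1]=[O:6]>>CS(=O)(=O)[C:3]1=[CH:4][CH2:8][O:6][C@H:1](C(F)F)[CH2:7]1`. C7-C1 forms and C8-O6 forms, so a six-membered ring closes. Along the way C3-C4 rises to a double bond, while C7-C3, C4-C8 and C1-O6 each drop to a single bond. The one change between the two reactions sits on C1, an atom that gains a bond.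

The forecaster reasoned that with both partners electron-poor the decisive factor would be how electrophilic C1 was. From the structures one would expect the difluoromethyl group to pull electron density away by induction and to leave that carbon highly electrophilic. The forecaster thought that this group would give up nothing as C1 turned tetrahedral. The forecaster argued that the conjugation of the 3-fluorophenyl ring with the carbonyl would be partly sacrificed at that point, and that this would raise the barrier. The meta fluorine was expected to be too weak to make up for the loss. The forecaster expected the difluoromethyl member to have the lower barrier and committed to a size for the gap.

What follows is electronic energy at ωB97M-V/def2-TZVP on geometries from B3LYP-D3(BJ)/def2-SVP in the gas phase, with each barrier counted from the separated molecules, wherever nothing else is named. Each member's transition state is the exo one; the endo paths are not compared here. On the two barriers, the blind forecast that the difluoromethyl member would have the lower barrier holds: the barrier in electronic energy above the separated molecules at ωB97M-V/def2-TZVP//B3LYP-D3(BJ)/def2-SVP in the gas phase for the 3-fluorophenyl member, 25.6 kcal/mol, is higher than that for the difluoromethyl member, 19.3 kcal/mol. The blind forecast of 3.0 kcal/mol for the gap by which the difluoromethyl member would lie below the other, both barriers taken in electronic energy above the separated molecules at ωB97M-V/def2-TZVP//B3LYP-D3(BJ)/def2-SVP in the gas phase, came out 3.3 kcal/mol too small. In the calculation, the barrier in electronic energy above the separated molecules at ωB97M-V/def2-TZVP//B3LYP-D3(BJ)/def2-SVP in the gas phase of the 3-fluorophenyl member lies 6.3 kcal/mol above that of the difluoromethyl member.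

The optimised structures come next. The group sits on C1, and the bond to ask about is C7-C1. C7-C1 at the transition state of the difluoromethyl member, 2.10 Å, is shorter than that bond at the transition state of the 3-fluorophenyl member, 2.15 Å. At the oxygen end the new bond is C8-O6. C8-O6 at the transition state of the difluoromethyl member, 2.06 Å, is longer than that bond at the transition state of the 3-fluorophenyl member, 1.92 Å.

By bond order is meant the Wiberg bond order in the IAO basis, at B3LYP-D3(BJ)/def2-SVP. With that measure in hand, the mean share of their change in bond order that the two forming bonds have made at the transition state of the difluoromethyl member, 38%, is smaller than that at the transition state of the 3-fluorophenyl member, 44%. The transition state of the difluoromethyl member is early, and the transition state of the 3-fluorophenyl member is central. Within the 3-fluorophenyl member, at the transition state of the 3-fluorophenyl member, C8-O6 and C7-C1 are about equally far along. How evenly do the two new bonds come in? The synchronicity at the transition state of the 3-fluorophenyl member, 0.97, is larger than that at the transition state of the difluoromethyl member, 0.90. As for where the step ends, the reaction energy in electronic energy between the separate, relaxed molecules of the two sides at ωB97M-V/def2-TZVP//B3LYP-D3(BJ)/def2-SVP in the gas phase for the 3-fluorophenyl member, -28.8 kcal/mol, is higher than that for the difluoromethyl member, -37.3 kcal/mol.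

Does the C8-O6 distance at the transition state go along with the barrier?

In this pair the lower barrier in electronic energy above the separated molecules at ωB97M-V/def2-TZVP//B3LYP-D3(BJ)/def2-SVP in the gas phase goes with the longer C8-O6 distance at the transition state.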